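I begin with what the forecaster had. It had the structures and the bonds that change. It had no computed energy and no computed length. I write the step down: `C(c1cc(n(n1)Cc1c2nc(sc2c[c:8]([C:1](=[CH2:6])C)c1)N1CC=CCC1)C)(=O)O.F[C:9](F)F>>F[C:9](F)(F)[CH2:6][C:1](C)[c:8]1cc(c2nc(N3CCC=CC3)sc2c1)Cn1c(cc(n1)C(O)=O)C`.

In kind, the step is an addition of a carbon radical to the unsubstituted end of a vinyl arene.

I read the drawing. C9 bears three fluorines and carries the unpaired electron. C6 is the methylene carbon of the substrate. C1 bears a methyl group and is joined to the ring atom C8. C6-C9 is the new bond. C6-C1 drops to a single bond. In the product the unpaired electron stands on C1.

Now the forecaster's reasoning. The forecaster reasoned that the trifluoromethyl radical was electrophilic and highly reactive. It reasoned that the methyl group and the amino-substituted thiazole would make the alkene fairly electron-rich. It expected charge transfer from the alkene to the radical to stabilise the transition state. The forecaster argued that a strong new sigma bond would outweigh the loss of one pi bond, so the step should release much energy. The forecaster judged that C6 would be open to attack, since it carried only hydrogens. It concluded that the transition state should come very early and that the forming bond should be long. The forecaster assumed that the barrier would include the cost of leaving a shallow attraction between the two partners. The barrier was expected to be small and positive.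

Two things to check, then: the barrier and the forming bond at the saddle point. I turn to the calculation.

The source of both energies and geometries is the neural network potential OrbMol v2. Gas-phase electronic energy is meant, counted from the complex of the two partners.

I take the geometry of the alkene bond. For it I note a C6-C1 separation of 1.33 Å at the path's reactant end, a C6-C1 distance of 1.34 Å at the saddle and a C6-C1 distance of 1.50 Å at the path's end. The link to the ring comes next. For it I note C1-C8 measuring 1.49 Å at the start of the path, a C1-C8 distance of 1.48 Å at the transition state and a C1-C8 distance of 1.42 Å in the path's last minimum.

Now the energy of the step. I write down a reaction energy of -45.3 kcal/mol between the minima at either end.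

How high is the climb? The step faces a 1.2 kcal/mol barrier. The blind guess of 2.0 kcal/mol for the barrier came out 0.8 kcal/mol too high. The barrier is counted from a single arrangement and conformer of the partners, and a lower one may exist.

One bond remains, the new one between the radical carbon and the methylene carbon. For it I note C6-C9 at 1.51 Å at the path's end and a C6-C9 distance of 2.63 Å in the transition structure. The guess of 2.40 Å for C6-C9 was 0.23 Å too short. The potential approximates ωB97M-V with def2-TZVPD.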